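Two new bonds to make in `C1CC[C:3](=[CH2:7])[C:8](=[CH2:5])C1.FC[CH:2]=[O:9]>>FC[C@@H:2]1[CH2:5][C:8]2=[C:3](CCCC2)[CH2:7][O:9]1`: C5-C2 and C7-O9. No bond breaks outright: C2-O9 drops to a single bond, C5-C8 and C3-C7 each drop to a single bond, and C8-C3 rises to a double bond. Reading the product off the drawing, the new ring holds C2, C5, C8, C3, C7 and O9, with the fluoromethyl group on C2. The step drawn here, read from left to right, is a hetero-Diels-Alder reaction of a diene with a heterodienophile.

The saddle point and the minima on both sides were optimised at B3LYP-D3(BJ)/def2-SVP. At the saddle point the reacting atoms form a ring of six atoms, and the transition state is exo. Every other level below is a single point on those structures. Open questions for these notes: how high is the barrier at the geometry's own level, what is the reaction energy there, and what does each other level give for the same two quantities?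

The setting, unless another is named: electronic energy, B3LYP-D3(BJ)/def2-SVP, the gas phase, with a barrier measured from the separated molecules. The step has to cross a 15.0 kcal/mol barrier above the separated molecules, in electronic energy at B3LYP-D3(BJ)/def2-SVP in the gas phase. For reactants against product, the calculation has a -35.0 kcal/mol reaction energy between the separate, relaxed molecules of the two sides, in electronic energy at B3LYP-D3(BJ)/def2-SVP in the gas phase.

Now the same name of method with another basis set. This single point comes to a 14.3 kcal/mol barrier above the separated molecules, in electronic energy at B3LYP-D3(BJ)/6-31G(d)//B3LYP-D3(BJ)/def2-SVP in the gas phase. Its reaction energy entry is a -34.5 kcal/mol reaction energy between the separate, relaxed molecules of the two sides, in electronic energy at B3LYP-D3(BJ)/6-31G(d)//B3LYP-D3(BJ)/def2-SVP in the gas phase. Set against B3LYP-D3(BJ)/def2-SVP, B3LYP-D3(BJ)/6-31G(d)//B3LYP-D3(BJ)/def2-SVP moves the barrier, counted from the separated molecules, by 0.7 kcal/mol: the two values count as about the same; both barriers are in electronic energy in the gas phase.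

Next, a change of method on the original basis set. Here the step has a 13.3 kcal/mol barrier above the separated molecules, in electronic energy at PBE0-D3(BJ)/def2-SVP//B3LYP-D3(BJ)/def2-SVP in the gas phase. Reactants against product come to a -43.8 kcal/mol reaction energy between the separate, relaxed molecules of the two sides, in electronic energy at PBE0-D3(BJ)/def2-SVP//B3LYP-D3(BJ)/def2-SVP in the gas phase. Set against B3LYP-D3(BJ)/def2-SVP, PBE0-D3(BJ)/def2-SVP//B3LYP-D3(BJ)/def2-SVP lowers the barrier, counted from the separated molecules, by 1.7 kcal/mol; both barriers are in electronic energy in the gas phase.

A third method, still on that basis set. The calculation now arrives at a 19.5 kcal/mol barrier above the separated molecules, in electronic energy at ωB97X-D/def2-SVP//B3LYP-D3(BJ)/def2-SVP in the gas phase. The reaction entry beside it is a -39.9 kcal/mol reaction energy between the separate, relaxed molecules of the two sides, in electronic energy at ωB97X-D/def2-SVP//B3LYP-D3(BJ)/def2-SVP in the gas phase. Set against B3LYP-D3(BJ)/def2-SVP, ωB97X-D/def2-SVP//B3LYP-D3(BJ)/def2-SVP raises the barrier, counted from the separated molecules, by 4.5 kcal/mol; both barriers are in electronic energy in the gas phase.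

Two basis sets remain for this third method. One single point yields a 21.6 kcal/mol barrier above the separated molecules, in electronic energy at ωB97X-D/6-311+G(d,p)//B3LYP-D3(BJ)/def2-SVP in the gas phase, and its partner entry is a -33.4 kcal/mol reaction energy between the separate, relaxed molecules of the two sides, in electronic energy at ωB97X-D/6-311+G(d,p)//B3LYP-D3(BJ)/def2-SVP in the gas phase. Set against B3LYP-D3(BJ)/def2-SVP, ωB97X-D/6-311+G(d,p)//B3LYP-D3(BJ)/def2-SVP raises the barrier, counted from the separated molecules, by 6.6 kcal/mol; both barriers are in electronic energy in the gas phase.

The remaining one yields a 23.1 kcal/mol barrier above the separated molecules, in electronic energy at ωB97X-D/def2-TZVP//B3LYP-D3(BJ)/def2-SVP in the gas phase, and with it comes a -32.7 kcal/mol reaction energy between the separate, relaxed molecules of the two sides, in electronic energy at ωB97X-D/def2-TZVP//B3LYP-D3(BJ)/def2-SVP in the gas phase. Set against B3LYP-D3(BJ)/def2-SVP, ωB97X-D/def2-TZVP//B3LYP-D3(BJ)/def2-SVP raises the barrier, counted from the separated molecules, by 8.1 kcal/mol; both barriers are in electronic energy in the gas phase.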